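The reaction is drawn as `Cl[c:8]1o[cH:1][cH:9][cH:3]1.c1coc(C[CH:4]=[O:6])c1>>Cl[C@@:8]12O[C@@H:1]([CH:9]=[CH:3]1)[C@H:4](Cc1ccco1)[O:6]2` for the 2-furyl member and as `Cl[c:8]1o[cH:1][cH:9][cH:3]1.FC[CH:4]=[O:6]>>FC[C@@H:4]1[C@@H:1]2O[C@@:8](Cl)([CH:3]=[CH:9]2)[O:6]1` for the fluoro member. The furan partner `Cl[c:8]1[cH:3][cH:9][cH:1]o1` carries chlorine on C8, a reacting atom, and hydrogen on C1, the other carbon bonded to the ring oxygen. In each aldehyde partner, C4 and O6 are the reacting atoms, and C4 is bonded to a methylene carbon. That methylene carbon holds the one group that differs: a 2-furyl ring in `[O:6]=[CH:4]Cc1ccco1` and a fluorine in `[O:6]=[CH:4]CF`. The varied group therefore stands not on a reacting atom but on a neighbour of one, with the methylene carbon between it and C4.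

Two bonds form, C1-C4 and C8-O6. C4-O6 drops to a single bond, C1-C9 and C3-C8 drop to single bonds, and C9-C3 rises to a double bond. At the transition state of each member the reacting atoms form a ring of six atoms, and the shape is exo.

What does exchanging the group do to the barrier? Does the exchange reach the bond at C4, the bond at C8, or both? For the energies, unless the sentence names something else, read every energy as electronic energy at ωB97M-V/def2-TZVP on geometries from B3LYP-D3(BJ)/def2-SVP in the gas phase and every barrier as measured from the separated molecules. Going from the 2-furyl member to the fluoro member lowers the barrier in electronic energy above the separated molecules at ωB97M-V/def2-TZVP//B3LYP-D3(BJ)/def2-SVP in the gas phase by 1.7 kcal/mol, from 21.8 kcal/mol to 20.1 kcal/mol.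

The varied group stands nearest to C4. The bond to ask about next is C1-C4, and then C8-O6. How long is each at the transition state, and how far has each come? The bond orders are of Wiberg's kind, in the IAO basis, at B3LYP-D3(BJ)/def2-SVP. Setting the two structures side by side, the two members are about the same in the C1-C4 distance, the C8-O6 distance, the share of its change in bond order that C1-C4 has made and the share of its change in bond order that C8-O6 has made, all at the transition state. Within each member, at the transition state of the 2-furyl member, C1-C4 is further along than C8-O6, and at the transition state of the fluoro member, C1-C4 is further along than C8-O6. On the path as a whole, the transition state is central in both members.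

The step ends at `Cl[C@:8]12[CH:3]=[CH:9][C@H:1](O1)[C@H:4](Cc1ccco1)[O:6]2` and `FC[C@H:4]1[O:6][C@:8]2(Cl)[CH:3]=[CH:9][C@H:1]1O2`, where C8 holds both chlorine and O6. For these two endpoints, the reaction energy in electronic energy between the separate, relaxed molecules of the two sides at ωB97M-V/def2-TZVP//B3LYP-D3(BJ)/def2-SVP in the gas phase for the 2-furyl member, -3.7 kcal/mol, and that for the fluoro member, -4.2 kcal/mol, are about the same. Read with the method that gave the geometries, the barrier in electronic energy above the separated molecules at B3LYP-D3(BJ)/def2-SVP in the gas phase for the fluoro member, 17.7 kcal/mol, is lower than that for the 2-furyl member, 20.8 kcal/mol.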